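The ring of five reacting atoms at the saddle point of `COC(=O)[N:1]=[N+:8]=[N-:5].CC(=O)N[C:2](C)=[CH2:6]>>COC(=O)[N:1]1[N:8]=[N:5][C@@:2](C)(NC(C)=O)[CH2:6]1` holds N1, N8 and N5 of the azide `COC(=O)N=[N+]=[N-]`, along with C2 and C6 of the alkene `C=C(C)NC(C)=O`. As drawn, from left to right, this step is a 1,3-dipolar cycloaddition of an azide to an alkene.

The drawn structures settle the bookkeeping. N1 carries the methoxycarbonyl group, C2 carries a methyl group and an acetylamino group, and C6 is the methylene end of the alkene. In the drawn product, N1 is bonded to C6 and N5 to C2, so two bonds form: N1-C6 and N5-C2. C6-C2 drops to a single bond, and N1-N8 drops to a single bond as well.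

The saddle point and the minima on both sides were optimised at B3LYP-D3(BJ)/def2-SVP, and every other level discussed here is a single point on those geometries. What stays open can be put as questions. How high is the barrier of this step at each level? By how much does each single-point level differ from the geometry's own level? And what reaction energy does each level assign?

The setting, unless another is named: electronic energy, B3LYP-D3(BJ)/def2-SVP, the gas phase, with a barrier measured from the complex of the two partners.

Three other levels remain, and they are taken here one functional after another. The first is M06-2X/6-31G(d): set against B3LYP-D3(BJ)/def2-SVP, M06-2X/6-31G(d)//B3LYP-D3(BJ)/def2-SVP raises the barrier, counted from the complex of the two partners, by 2.6 kcal/mol; both barriers are in electronic energy in the gas phase. Next in that order stands ωB97X-D/def2-SVP: set against B3LYP-D3(BJ)/def2-SVP, ωB97X-D/def2-SVP//B3LYP-D3(BJ)/def2-SVP raises the barrier, counted from the complex of the two partners, by 3.7 kcal/mol; both barriers are in electronic energy in the gas phase. The third is ωB97M-V/def2-TZVP: set against B3LYP-D3(BJ)/def2-SVP, ωB97M-V/def2-TZVP//B3LYP-D3(BJ)/def2-SVP raises the barrier, counted from the complex of the two partners, by 4.1 kcal/mol; both barriers are in electronic energy in the gas phase.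

Now the barriers themselves, beginning from the geometry's own level and keeping the same order. This saddle point carries a 26.6 kcal/mol barrier at B3LYP-D3(BJ)/def2-SVP in the gas phase, in electronic energy, above the complex of the two partners. The first single point assigns it a 29.2 kcal/mol barrier at M06-2X/6-31G(d)//B3LYP-D3(BJ)/def2-SVP in the gas phase, in electronic energy, above the complex of the two partners. Next comes a 30.3 kcal/mol barrier at ωB97X-D/def2-SVP//B3LYP-D3(BJ)/def2-SVP in the gas phase, in electronic energy, above the complex of the two partners. The third single point assigns a 30.7 kcal/mol barrier at ωB97M-V/def2-TZVP//B3LYP-D3(BJ)/def2-SVP in the gas phase, in electronic energy, above the complex of the two partners.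

The two ends of the path remain to be compared, again in the same order of levels. For the geometry's own level, the calculation finds a -15.3 kcal/mol reaction energy at B3LYP-D3(BJ)/def2-SVP in the gas phase, in electronic energy, between the minima at the two ends of the path. The first single point assigns the step a -24.4 kcal/mol reaction energy at M06-2X/6-31G(d)//B3LYP-D3(BJ)/def2-SVP in the gas phase, in electronic energy, between the minima at the two ends of the path. Next comes a -23.2 kcal/mol reaction energy at ωB97X-D/def2-SVP//B3LYP-D3(BJ)/def2-SVP in the gas phase, in electronic energy, between the minima at the two ends of the path. The third single point assigns a -21.7 kcal/mol reaction energy at ωB97M-V/def2-TZVP//B3LYP-D3(BJ)/def2-SVP in the gas phase, in electronic energy, between the minima at the two ends of the path.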